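`N[C:6](=O)[NH:9][NH:3][N:7]=[O:8]`

Two bonds have to be dealt with before anything else is asked: C6-O8 forms and N9-C6 breaks. The whole step is `N[C:6](=O)[NH:9][NH:3][N:7]=[O:8]>>N[C:6](=O)[O:8]/[N:7]=[NH+:3]\[NH-:9]`. In the reactant `N[C:6](=O)[NH:9][NH:3][N:7]=[O:8]` the carbamoyl carbon C6 is bonded to N9, and a chain runs from N9 through N3 and N7 to the terminal oxygen O8. In the product `N[C:6](=O)[O:8]/[N:7]=[NH+:3]\[NH-:9]` the same carbon is bonded to O8. N9 is left at the end of the chain with a formal negative charge, and its neighbour N3 carries a formal positive charge. The carbamoyl group has thus moved from one end of the four-atom chain to the other.

What has to be known about such a shift? How high is the saddle point above the reactant? And how far does that height depend on the level at which the energy is evaluated?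

A number means nothing until its conventions are fixed: unless something else is named, an energy here is an electronic energy at B3LYP-D3(BJ)/def2-SVP in the gas phase, and a barrier is counted from the minimum at the reactant end of the path. The saddle point and the minima on both sides were optimised at B3LYP-D3(BJ)/def2-SVP, and every other level enters as a single point on those structures.

With that settled, the height can be asked for. As computed, the barrier in electronic energy above the minimum at the reactant end of the path in the gas phase, always with the saddle point and the minima on both sides as optimised at B3LYP-D3(BJ)/def2-SVP, comes to 40.3 kcal/mol at B3LYP-D3(BJ)/def2-SVP, 40.9 kcal/mol at B3LYP/def2-SVP and 40.7 kcal/mol at ωB97M-V/def2-TZVP.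

A sceptic also wants to know where the step ends in energy. At the geometry's own level the calculation finds a reaction energy in electronic energy between the minima at the two ends of the path at B3LYP-D3(BJ)/def2-SVP in the gas phase that comes to 23.7 kcal/mol. The next level in the series yields a reaction energy in electronic energy between the minima at the two ends of the path at B3LYP/def2-SVP//B3LYP-D3(BJ)/def2-SVP in the gas phase that comes to 23.6 kcal/mol. The third has a reaction energy in electronic energy between the minima at the two ends of the path at ωB97M-V/def2-TZVP//B3LYP-D3(BJ)/def2-SVP in the gas phase that comes to 22.6 kcal/mol.

What does the dispersion term do to the barrier? Here, at B3LYP-D3(BJ)/def2-SVP, in electronic energy, the D3(BJ) dispersion term moves the barrier, counted from the minimum at the reactant end of the path, by 0.6 kcal/mol, which counts as about the same.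

And what does the change of level do to it? For this saddle point, in electronic energy in the gas phase, the change from B3LYP-D3(BJ)/def2-SVP to ωB97M-V/def2-TZVP//B3LYP-D3(BJ)/def2-SVP moves the barrier, counted from the minimum at the reactant end of the path, by 0.4 kcal/mol, which counts as about the same.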